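`[H]/N=[CH:1]\[C:4](C)=[CH:5]\C`

How high is the barrier for carrying H1 from C1 to C5 in this molecule, and how much does that barrier depend on the way its energy is worked out?

Good question, and we start with the groups drawn on and next to the reacting atoms: `[H]/N=[CH:1]\[C:4](C)=[CH:5]\C>>C[CH2:5][C:4](C)=[C:1]=N`. Sorted by what happens to the bonds, this step stands with steps that start from one molecule, from a public data set, recomputed alike, in which likewise a carbon-hydrogen bond forms, a carbon-hydrogen bond breaks, a carbon-carbon single bond becomes a double bond and a carbon-carbon double bond becomes a single bond. In the steps of one class the same bonds change and the same ones share an atom; the members have at most 8 non-hydrogen atoms.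

The reactant is an open-chain imine. C1, the imine carbon, carries H1 and is double-bonded to a nitrogen that bears one hydrogen. Its neighbour C4 carries a methyl group and is double-bonded to C5, and C5 carries one hydrogen and a second methyl group. H1 is the atom that travels: C1-H1 breaks and C5-H1 forms, a shift across C4. In the same step C4-C1 rises to a double bond and C4-C5 drops to a single bond. At the saddle point C1, C4, C5 and H1 make up a ring of four atoms. What is new in the product is a carbon with two double bonds, C1, which now bears no hydrogen and links C4 to the nitrogen, and a methylene carbon, C5, which bears the former H1 beside its old hydrogen and forms an ethyl group on C4 with its methyl group.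

Electronic energies in the gas phase, barriers from the minimum at the reactant end of the path; both levels on geometries from B3LYP-D3(BJ)/def2-SVP. This step's barrier reads 77.0 kcal/mol at B3LYP/def2-SVP and 77.5 kcal/mol at B3LYP-D3(BJ)/def2-SVP, a move by +0.5 kcal/mol. Over 194 steps of the class, computed alike, that change has a median of -0.1 kcal/mol; its middle eight tenths run from -0.6 kcal/mol to +0.3 kcal/mol: this step lies over the upper end of that span. A small median move, -0.1 kcal/mol: the allowance is what to mind; what carries over to a next step computed alike is the barrier at B3LYP/def2-SVP plus the class's median, with an allowance of 0.5 kcal/mol, as an estimate of the barrier at B3LYP-D3(BJ)/def2-SVP: in the class itself that held for eight of ten or more of the steps. Left as it stands, this step's 77.0 kcal/mol at B3LYP/def2-SVP lies 0.5 kcal/mol from its barrier at B3LYP-D3(BJ)/def2-SVP; the class's median added gives a sum of 76.9 kcal/mol, 0.6 kcal/mol away: outside the allowance; for this one step adding the median widens the miss. The 194 steps counted include this step.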